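Which bonds have to be made and broken to turn the open-chain molecule into the ring in `CCC[C:2]([C:4](C)=[CH2:5])=[N+:3]=[N-:6]>>CCC[C:2]1=[C:4](C)[CH2:5][N:6]=[N:3]1`, and what stands at the reacting atoms?

The step drawn here, read from left to right, is a 1,5-electrocyclisation of a vinyldiazo compound to a 3H-pyrazole.

C5-N6 is the one bond that has to be made, and no bond breaks outright: C5 and N6 are unbonded in the reactant and joined in the product. C5-C4 and C2-N3 each drop to a single bond, and C4-C2 rises to a double bond. The reactant, `[CH2:5]=[C:4](C)[C:2](CCC)=[N+:3]=[N-:6]`, is an open chain in which C2 is the diazo carbon, N3 carries the formal plus charge and the terminal N6 carries the formal minus charge. C4 and C5 make up its alkene. The product, `CCC[C:2]1=[C:4](C)[CH2:5][N:6]=[N:3]1`, is a neutral five-membered ring of three carbons and two nitrogens, and it has no formal charges. C5 is a methylene end with two hydrogens in the reactant and the ring methylene in the product. A propyl chain sits on C2, and a methyl group sits on C4.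

Both reaction energies are taken between the reactant and the product, each at its lowest located minimum, the reactant side's energy being taken off the product side's; throughout this class one molecule becomes another; everything here is at B3LYP-D3(BJ)/def2-SVP in the gas phase, the geometries and harmonic frequencies too; 298.15 K, every species an ideal gas at 1 atm. The electronic reaction energy of this step, -9.6 kcal/mol, becomes -8.3 kcal/mol in free energy: the correction amounts to +1.3 kcal/mol. The number of molecules stays the same, so translation and nearly all rotation carry over: the entropy term alone comes to +0.9 kcal/mol; the rest of the correction, +0.4 kcal/mol, is zero-point energy and thermal enthalpy. Leaving the class aside and counting all 14,077 computed steps in which one molecule becomes another, none larger than 26 non-hydrogen atoms, 0.0 kcal/mol is the median correction, and from -1.7 kcal/mol to +2.8 kcal/mol lie four in five; where no class is known, nothing is added to the electronic reaction energy; keep a margin of 2.8 kcal/mol. Narrowed to this class (97 counted steps) the median correction is +1.8 kcal/mol and four in five fall between +1.0 kcal/mol and +2.4 kcal/mol; this step lies inside that range. To estimate the reaction energy in free energy of a further step of this class, add 1.8 kcal/mol to its electronic reaction energy and allow 0.8 kcal/mol, that range's farthest reach from its median; the margins told here describe the correction's spread, not the reaction energy's accuracy. Here the rule by the count of molecules leaves -9.6 kcal/mol as it stands, and the calculation gives -8.3 kcal/mol: a gap of 1.3 kcal/mol, inside that rule's margin of 2.8 kcal/mol. With the class known, -9.6 kcal/mol plus 1.8 kcal/mol comes to -7.8 kcal/mol, which leaves 0.5 kcal/mol to the computed -8.3 kcal/mol, inside the class's margin of 0.8 kcal/mol; of the two the class's rule lands nearer.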